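In `C[C:9]#[N+:2][S-:1].CO[C@H](C)[CH:6]=[O:4]>>CO[C@H](C)[C@@H:6]1[C:9](C)=[N:2][S:1][O:4]1`, two bonds have to be made, C9-C6 and S1-O4, and none has to break. The step drawn here, read from left to right, is a 1,3-dipolar cycloaddition of a nitrile sulfide to a carbonyl group. This way round is one of two ways in which these two partners could add; calculation alone does not settle which way such partners take in an experiment. The nitrile sulfide `C[C:9]#[N+:2][S-:1]` has a chain of three atoms at its working end: C9, N2 and S1. C9 carries a methyl group and is drawn with a triple bond to N2. N2 bears the formal positive charge and S1 the formal negative charge. The aldehyde `CO[C@H](C)[CH:6]=[O:4]` brings C6 and O4, joined by a double bond. C6 carries one hydrogen and a carbon that bears a methoxy group, a methyl group and a hydrogen, with its configuration drawn. C6-O4 drops to a single bond. C9-N2 is drawn double in the product `CO[C@H](C)[C@H:6]1[O:4][S:1][N:2]=[C:9]1C`. The ring that closes has five atoms: C6, C9, N2, S1 and O4. Both formal charges are gone from the drawing. C6 now holds four different neighbours, namely hydrogen, O4, C9 and the side-chain carbon, and is drawn with a defined configuration. A solvent model enters by single points alone, on the geometries optimised in the gas phase; every barrier here is an electronic energy at B3LYP-D3(BJ)/def2-SVP; barriers are heights above the separated molecules. This step's barrier is 11.0 kcal/mol in the gas phase and 16.2 kcal/mol in a conductor-like polarizable continuum model of acetonitrile, a shift of +5.2 kcal/mol with the change of medium. Across the 49 steps counted in this class, the shift of the barrier has +3.8 kcal/mol as its median and +2.1 kcal/mol to +5.4 kcal/mol as the span of eight in ten; this step does not belong to those counted and lies within that span; most steps with a note of their own were left out of such counts, and so was this one. For a further step that belongs to this class, the barrier in the conductor-like model of acetonitrile is estimated as the one in the gas phase plus 3.8 kcal/mol; the margin that goes with the estimate is 1.7 kcal/mol, the farthest that the span runs from its median; the margin tells how well the one medium's barrier can stand in for the other's, nothing on the continuum model's accuracy. Carried out on this step, the rule gives 11.0 kcal/mol plus 3.8 kcal/mol, that is 14.8 kcal/mol; the calculation in the conductor-like model of acetonitrile gives 16.2 kcal/mol; the two lie 1.4 kcal/mol apart, inside the margin; the barrier in the gas phase, left as it is, lies 5.2 kcal/mol from the value computed in the conductor-like model of acetonitrile.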